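The question is how high the barrier of the step below lies and how long its changing bonds are at the saddle point.

The drawn structures are `O1[C@H]([C@H]2[C@@H](C(C(=O)OC)=C1)[C@@H](CC2=C)[OH:9])O[C@@H]1O[C@@H]([C@H]([C@H](O)[C@H]1O)O)CO.n1(C)c[n+:8]([C:6](C)=O)cc1.[O-:7][C:3](=O)C(C)C>>[C@H]12[C@H](O[C@H]3[C@@H]([C@@H](O)[C@@H]([C@@H](CO)O3)O)O)OC=C([C@H]1[C@H]([O:9][C:6](=O)C)CC2=C)C(OC)=O.CC(C)[C:3](=O)[OH:7].Cn1cc[n:8]c1`. The substrate has a five-membered carbocycle with an exocyclic methylene group, fused to a six-membered ring that holds one oxygen, the methyl ester and a sugar on an acetal carbon. The hydroxyl group on the carbocycle is O9-H9. In the acetyl methylimidazolium, the acetyl carbon C6 is bonded to the ring nitrogen N8, which bears the formal positive charge as drawn. In the isobutyrate, O7 bears the negative charge and is joined to C3. Across the arrow, O9-C6 and H9-O7 form, while C6-N8 and O9-H9 break. What happens here is an acyl transfer from an acyl imidazolium ion to an alcohol, with a carboxylate taking the proton.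

The forecaster saw the structures, the changing bonds, the method and the questions, but no number. The forecaster pictured one transition state with a tetrahedral-like C6. The forecaster expected the reactants to be a tightly bound ion pair. The forecaster reasoned that this stabilisation must be partly paid for, because charge separation would be retained at the transition state. The forecaster judged the acyl imidazolium very electrophilic and its leaving group excellent, so the intrinsic demand should be modest. The forecaster argued that the strongly basic carboxylate would make the hydroxyl group a good nucleophile. The bond reorganisation and the need to reorient the ion pair should leave a barrier all the same. The forecaster reasoned that an alkoxide-like oxygen would attack the carbonyl, so the proton should be largely delivered to the carboxylate at the saddle point. H9-O7 was therefore expected to lie only slightly beyond a normal hydroxyl bond. C6-N8 should be clearly stretched as C6 became tetrahedral and the cationic ring was expelled.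

The source of both energies and geometries is a neural network potential named OrbMol v2. The potential mimics ωB97M-V/def2-TZVPD. Electronic energies were corrected by a small network taught on like steps at the potential's target DFT level. Numbers mean gas-phase electronic energy, counted from the starting minimum; in that minimum the molecules form a single complex.

The overall energy of the step comes to a -9.0 kcal/mol reaction energy between the two end minima, where the products stay together as one complex. For its height, the calculation gives a barrier of 13.1 kcal/mol. The blind forecast of 13.0 kcal/mol for the barrier turned out 0.1 kcal/mol too low. The barrier starts from one conformer and arrangement of the partners, and a lower one is not ruled out.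

Now the geometry, beginning at the alcohol. Around O9 the optimised structures show O9-H9 of length 0.99 Å at the reactant end and O9-H9 at 1.38 Å at the saddle point. The partner of O9 on the acetyl side is C6, with O9-C6 measuring 1.89 Å at the transition state and O9-C6 at 1.36 Å at the end of the path. The bond orders are of Wiberg's kind, from GFN2-xTB. The alcohol oxygen carries an O9-H9 bond order of 0.22 in the transition structure and an O9-C6 bond order of 0.39.

The proton comes next, and the acid formed in the product has H9-O7 of length 0.98 Å at the path's product end. The carboxylate oxygen O7 bears H9 with an H9-O7 bond order of 0.61 in the transition structure and H9-O7 at 1.09 Å at the transition state. The guess of 1.12 Å for H9-O7 was 0.03 Å too long. Within the carboxylate, the calculation assigns a C3-O7 bond order of 1.27.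

The remaining bond joins C6 to the ring nitrogen N8, and the acetyl methylimidazolium has C6-N8 measuring 1.45 Å at the reactant end. The computed saddle point has a C6-N8 bond order of 0.82 in the transition structure and C6-N8 at 1.51 Å in the transition structure. The forecast of 1.72 Å for C6-N8 came out 0.21 Å too long. Zero-point energy is missing from the electronic energies, and a hydrogen moves in this step. At the end of this path the imidazole has left the carbon; a shallow tetrahedral adduct on the way is not ruled out at the reference level.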